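`CC(C)/[C:8](C)=[S+:7]/[O-:9].C[C:6]#[C:5]Br`

Start with the ring: at the saddle point the reacting atoms form a ring of five, namely C8, S7, O9, C5 and C6, in the step `CC(C)/[C:8](C)=[S+:7]/[O-:9].C[C:6]#[C:5]Br>>CC(C)[C@@:8]1(C)[S:7][O:9][C:5](Br)=[C:6]1C`. Three of those atoms come from the sulfur partner and two from the alkyne. In the sulfur partner C8 is double-bonded to S7, and S7 is single-bonded to O9, with a formal plus on S7 and a formal minus on O9. C8 also bears a methyl group and an isopropyl group. In the alkyne, C6 bears a methyl group, C5 bears a bromine, and a triple bond joins the two.

So what has to happen? C8 and O9 are the two ends of the three-atom unit, with S7 in the middle, and the alkyne offers C5 and C6. Which end goes to which carbon? As drawn, C8 ends up bonded to C6, the methyl-bearing carbon, and O9 ends up bonded to C5, the bromine-bearing carbon. Two bonds form in the same step, and no atom leaves. S7-O9 is drawn as a single line on both sides of the arrow.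

Now read the product. It has a ring of five atoms as drawn, with S7 and O9 next to each other and a carbon-carbon double bond between C5 and C6. The formal charges on S7 and O9 are gone, and S7 has two single bonds, one to C8 and one to O9. C8 carries four different groups and is drawn as a stereocentre.

How high is the barrier for this step?

Energies are electronic, at B3LYP-D3(BJ)/def2-SVP; the barrier is counted from the complex of the two partners; each number in a solvent rests on single points at the gas-phase geometries and is set against the gas phase; 0.5 kcal/mol or less counts as about the same. For this saddle point the calculation finds a barrier of 22.0 kcal/mol in the gas phase. C5 keeps its bromine and C6 keeps its methyl group across the step. In the conductor-like model acetonitrile raises the barrier by 1.9 kcal/mol and toluene raises it by 1.0 kcal/mol. C8 keeps its methyl and isopropyl groups across the step as well. In SMD acetonitrile raises the barrier by 1.1 kcal/mol and toluene raises it by 0.6 kcal/mol. The two continuum models part most for acetonitrile: SMD gives a barrier 0.8 kcal/mol lower than the conductor-like model. Charges are IAO charges. The labelled atoms are C8, S7 and O9 of the sulfur partner and C5 and C6 of the alkyne: C8-C6 and O9-C5 form, C8-S7 drops to a single bond, and C6-C5 goes from triple to double. Signs aside, the labelled atoms bear 0.42 e less charge at the transition state than at the reactant end of the path. Of every 100 steps computed alike whose labelled atoms bear over 0.10 e less charge, signs aside, at the transition state, acetonitrile in the conductor-like model lowers the barrier in 31, leaves it about the same in 35 and raises it in 34: this step is one of the 34 with the higher barrier; in SMD acetonitrile raises this step's barrier. The def2-SVP basis is too small for the bonds of oxidised sulfur. On the same geometries the more reliable ωB97M-V/def2-TZVP gives this step a gas-phase barrier of 29.8 kcal/mol.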